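The part that moves is a bond joining a pair of aromatic rings, and each molecule here carries such a bond. In each the step is the passage of two joined aromatic rings through one plane. This answer takes the drawings in turn, reads the surroundings of each axis, and leaves the energies until the end. The origin of energies and coordinates is OrbMol v2, a neural network potential.

In case A, `c1cc(cc(N2[C@H](c3[n:1](C(C)C)[c:7]([n:5]c3C2=O)-[c:3]2[cH:2]ccc[c:6]2[O:4]C)c2ccc(cc2C)Cl)c1C)Cl`, C3-C7 joins a benzene ring to an imidazole ring fused to a lactam. Away from the axis, the lactam nitrogen and the neighbouring saturated ring carbon each carry a benzene ring with chlorine and methyl substituents. Of the four atoms beside the axis of case A, C6 bears a methoxy group, C2 bears a hydrogen, N1 bears a branched alkyl carbon and N5 is bare. Going through the plane brings C6 of case A past N5 and C2 past N1. The angle between the two ring planes of case A goes from about 65° in the starting form to 7° at the top of the barrier and to about 55° in the final form. Where C6 of case A passes N5, the nearest approach is O4···N5 at 2.56 Å.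

In case B, `O(c1c(ccc(c1)C1CCN(CC(N)=O)CC1)Nc1n[n:15]2c(cn1)c[cH:13][c:14]2-[c:9]1[c:12]([O:8]C)ccc[n:10]1)C`, C9-C14 joins a pyridine ring to the pyrrole half of a pyrrolotriazine. The triazine ring holds an amino nitrogen leading to a further benzene ring, and that ring carries a piperidine ring whose nitrogen bears an acetamide arm. Next to the axis of case B, C12 bears a methoxy group, N10 is bare, N15 belongs to a fused ring and C13 bears a hydrogen. In the flat form of case B C12 lines up with C13, and N10 with N15. In the starting form the angle between the two ring planes of case B is about 45°, at the top of the barrier 0°, in the final form about 50°. At the top of the barrier, where C12 of case B meets C13, O8···H13 is down to 2.18 Å. The potential imitates ωB97M-V/def2-TZVPD.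

In case C, `[c:19]1([cH:21]ncn[c:23]1[CH:16](F)F)-[c:20]1[n:17](c2cc(c(F)cc2[n:22]1)F)C1CC1`, C19-C20 joins a pyrimidine ring to the imidazole half of a benzimidazole, whose benzene half carries a pair of fluorine atoms. C16 is the carbon of a difluoromethyl group. Of the four atoms beside the axis of case C, C21 bears a hydrogen, C23 bears the difluoromethyl group, N22 is bare and N17 bears a branched alkyl carbon. Going through the plane brings C23 of case C past N22 and C21 past N17. C23-C16 of case C turns as well on the way. The angle between the two ring planes of case C moves from about 55° through 14° at the top of the barrier to about 55°. On the edge where C23 of case C faces N22, the closest contact at the top of the barrier is H16···N22 at 2.25 Å. A single saddle point was found for each molecule, and others may exist.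

How do the barriers rank? The energy profile of each molecule supplies the answer. Energies are gas-phase electronic energy, measured from the starting form. The profiles give a 2.6 kcal/mol barrier for case B and a barrier of 7.7 kcal/mol for case C. The remaining profile gives a climb of 12.9 kcal/mol to the saddle point for case A. Each barrier comes from one starting conformer only. The end minus the start of case A comes to 0.1 kcal/mol, and the two count as level. The end minus the start of case B comes to 0.0 kcal/mol, and the two count as level. These molecules differ in more than the groups beside the axis. The second minimum of case C sits 1.3 kcal/mol above the first. Ranked by rising barrier: case B, case C, case A.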